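`C=[C:1]1[O:7][C:6](=O)[C@:3]1(C)c1cccnc1`

Two bonds are at issue, C3-C1 and C6-O7, in this reaction: `C=[C:1]1[O:7][C:6](=O)[C@:3]1(C)c1cccnc1>>C=[C:1]=[O:7].C[C:3](c1cccnc1)=[C:6]=O`.

As drawn, from left to right, this step is a [2+2] cycloreversion of a 4-alkylidene beta-lactone to two ketenes.

What stands on the left? One molecule, `C=[C:1]1[O:7][C:6](=O)[C@:3]1(C)c1cccnc1`, built on a four-membered ring whose members run C1, O7, C6, C3 and back to C1.

What sits at the ring atoms? C1 carries an exocyclic methylene group through a carbon-carbon double bond. C6 is a carbonyl carbon bonded to O7, an ester link inside the ring. C3 is a quaternary stereocentre; it bears a methyl group and a pyridine ring, attached through the ring carbon meta to the pyridine nitrogen.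

Which bonds are gone on the right? C3-C1 breaks and C6-O7 breaks. These are opposite sides of the ring, and the molecule parts into two pieces.

What is new on the right? No atom pair is bonded there that was unbonded on the left. O7-C1 rises to a double bond, which gives the ketene `C=[C:1]=[O:7]`, with C1 as its middle carbon. C3-C6 rises to a double bond, which gives the second ketene, `C[C:3](=[C:6]=O)c1cccnc1`, with C6 as its middle carbon. C3 has a double bond on this side and is a stereocentre no longer.

In this class one molecule becomes two; energies, geometries and harmonic frequencies alike come from B3LYP-D3(BJ)/def2-SVP, gas phase; each reaction energy is the difference between the separate, relaxed molecules of the two sides: what the product side has, less what the reactant side has; each species counts as an ideal gas at 1 atm, 298.15 K.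

This step's reaction energy is 25.9 kcal/mol in electronic energy and 8.9 kcal/mol in free energy: a correction of -17.0 kcal/mol.

By itself the entropy term is -13.7 kcal/mol: each of the two products has translation and rotation of its own, where the one reactant had a single share; the rest of the correction, -3.3 kcal/mol, is zero-point energy and thermal enthalpy.

Over all 8,144 computed steps in which one molecule becomes two, whatever their class, none larger than 24 non-hydrogen atoms, the corrections have their median at -15.1 kcal/mol; -17.1 kcal/mol to -13.3 kcal/mol holds four in five; a step of an unknown class can go by this: take 15.1 kcal/mol off its electronic reaction energy, give or take 2.0 kcal/mol. That margin comes from the steps counted, most of which lose a small molecule, and does not hold for every class: many steps that split a molecule take off about 18 kcal/mol.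

The 54 steps counted for this class have their median correction at -17.2 kcal/mol, and four in five of the corrections lie between -17.7 kcal/mol and -16.9 kcal/mol; this step's own correction lies inside that range.

Knowing the class sharpens the estimate: take 17.2 kcal/mol off the electronic reaction energy of a further step to reach the one in free energy, margin 0.5 kcal/mol, that range's farthest reach from its median; the margins told here describe the correction's spread, not the reaction energy's accuracy.

The coarser rule, worked on this step, gives 10.8 kcal/mol where the calculation has 8.9 kcal/mol: 1.9 kcal/mol apart, inside the coarser rule's margin of 2.0 kcal/mol.

The class's rule on this step: 25.9 kcal/mol less 17.2 kcal/mol gives 8.7 kcal/mol, 0.2 kcal/mol from the computed 8.9 kcal/mol, inside the class's margin of 0.5 kcal/mol; of the two the class's rule lands nearer.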